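`COc1nc2ncc(C(=O)N[C@H]3CC[C@H](C(C)(C)O)CC3)cc2c[c:3]1[Br:2].[Cu:1]<-1([N:4]2C(=O)CCC2)<-[n]2c(cccc2)-c2cccc[n]12`

A: The organic partner is a naphthyridine with Br2 bound to C3, a methoxy group on the neighbouring ring carbon, and on its other ring an amide leading to a cyclohexane that carries a tertiary alcohol; here it is with its partner, a copper complex of bipyridine and pyrrolidinone: `COc1nc2ncc(C(=O)N[C@H]3CC[C@H](C(C)(C)O)CC3)cc2c[c:3]1[Br:2].[Cu:1]<-1([N:4]2C(=O)CCC2)<-[n]2c(cccc2)-c2cccc[n]12>>[Cu:1]<-1(<-[n]2c(cccc2)-c2[n]1cccc2)([c:3]1c(nc2c(c1)cc(cn2)C(N[C@H]1CC[C@H](C(C)(O)C)CC1)=O)OC)([Br:2])[N:4]1CCCC1=O`.

B: The aryl halide is not yet bound to Cu1 at the start, and its approach is part of the climb. At the start the two molecules lie together as a single complex.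

A: What sits on the metal?

B: The ligands of Cu1 at the start include bipyridine and a deprotonated pyrrolidinone.

A: And what happens between them?

B: What happens here is the cleavage of an aryl-halogen bond at a neutral copper complex, an oxidative addition. As drawn, Cu1-C3 and Cu1-Br2 form, and C3-Br2 breaks.

A: And the method?

B: The origin of both energies and geometries is OrbMol v2, a neural network potential. The complex was taken as a singlet at all three points.

B: The forecaster saw the drawing, the kind of step, the method and a note on the starting form, but no number. The forecaster judged that copper, electron-rich yet holding its filled shell tightly, would pay dearly to insert into C3-Br2. It reasoned that the bipyridine, a modest donor and fair acceptor, steadied the starting complex and gave little push, while its chelate bite suited bending away from what the forecaster mistook for a near-linear arrangement of N4 and the ring nitrogens, which cannot all lie in line at this three-coordinate copper. It took the pyrrolidinone at N4 as the main electron drive, a strong anionic donor that raised the filled metal levels and made copper a better nucleophile toward C3. It reasoned that the electron-poor fused rings, with the amide withdrawing further, and the C3-Br2 antibonding orbital could take density from copper, while the methoxy group had little net effect. It expected the saddle to lose part of the stacking and hydrogen-bond-like contacts of the starting minimum, which added to the cost of the climb. It judged the crowded five-coordinate product to lie uphill, its new Cu1-C3 and Cu1-Br2 bonds failing to repay the broken bond and the lost stability of the filled shell. It expected a fairly late three-centre saddle, with Cu1-C3 almost formed and C3-Br2 clearly stretched.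

A: What did the calculation find?

B: OrbMol v2 aims to copy ωB97M-V/def2-TZVPD, and a small network trained at this level on like steps corrected the electronic energies. Zero-point energy is left out of the electronic energies. The zero is the starting form, in gas-phase electronic energy. The step carries a 28.0 kcal/mol barrier. Only one starting conformer and arrangement of the partners was followed. The guess of 27.0 kcal/mol for the barrier lay 1.0 kcal/mol too low. The end lies 20.6 kcal/mol above the start, leaving 7.4 kcal/mol for the reverse step. On end minus start the forecaster named 12.0 kcal/mol, which is 8.6 kcal/mol too low.

A: What of the bond lengths?

B: C3-Br2 is 1.89 Å in the reactant form, 2.29 Å in the transition state and 2.89 Å in the product form. On C3-Br2 at the transition state the forecaster gave 2.18 Å, which is 0.11 Å too short. At the saddle point Cu1-C3 is 2.02 Å, in the product form 1.89 Å. For Cu1-C3 in the transition state the forecast came to 2.00 Å, 0.02 Å too short. Cu1-Br2 is 2.35 Å at the saddle point and 2.30 Å in the product form. At the transition state Cu1-N4 is 1.96 Å, in the product form 1.89 Å. The angle C3-Cu1-Br2 is 63° in the transition structure and 87° in the product form. The angle N4-Cu1-C3 is 89° at the saddle and 85° in the product form. One nitrogen of the chelating ligand is held only loosely by copper once this step has ended.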